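`CC(C)(C)[C:3]1=[CH:6][C@H:2]2[O:1][C:7](=O)[C@:10]1(F)[CH:4]=[CH:11]2>>O=[C:7]=[O:1].CC(C)(C)[c:3]1[c:10](F)[cH:4][cH:11][cH:2][cH:6]1`

`COc1ccc([C:3]2=[CH:6][C@@H:2]3[O:1][C:7](=O)[C@@:10]2(F)[CH:4]=[CH:11]3)cc1>>O=[C:7]=[O:1].COc1ccc(-[c:3]2[c:10](F)[cH:4][cH:11][cH:2][cH:6]2)cc1`

The pair shown is made of two reactions of a single class: each time, from left to right as drawn, a retro-Diels-Alder loss of carbon dioxide from the bicyclic adduct of a 2-pyrone and an alkyne.

The single change between the two structures is the group on C3: a tert-butyl group in the tert-butyl member, and a 4-methoxyphenyl group, joined through a ring carbon, in the 4-methoxyphenyl member. The atom labels are the same in both.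

On the left-hand side of each reaction stands one bicyclic molecule. C2 and C10 are its bridgeheads, and three bridges of two atoms link them: C3 and C6, C4 and C11, O1 and C7. C7 is a carbonyl carbon and C10 carries the fluorine. On the right-hand side stand two molecules: carbon dioxide, made of C7, O1 and the carbonyl oxygen, and a fluorinated benzene ring built from C3, C10, C4, C11, C2 and C6.

Two bonds are gone: C10-C7 and C2-O1. No pair of atoms is joined on the right-hand side that is unjoined on the left-hand side. O1-C7 rises to a double bond. C3-C6 and C4-C11 are drawn double on the left-hand side and as benzene ring bonds on the right-hand side. C10-C3, C10-C4, C2-C6 and C2-C11 are drawn single on the left-hand side and gain double-bond character in that ring.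

The changed group sits directly on one of these atoms on both sides. On the left-hand side C3 is bonded to C10, the bridgehead that gives up C7, and C6 stands between C3 and C2, the bridgehead that gives up O1. On the right-hand side the group stands on the benzene ring at C3, beside the fluorine-bearing C10.

The reaction energies compared are electronic ones, for the gas phase; reactants and products keep the structures optimised at B3LYP-D3(BJ)/def2-SVP, at whichever level their energy is computed; a reaction energy is, for both members, the difference between the separate, relaxed molecules of the two sides, left-hand side subtracted from right-hand side; a difference of 1.0 kcal/mol or less is too close to call; above that, the lower reaction energy is the more negative or less positive one.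

The reaction energies at M06-2X/def2-TZVP are -47.2 kcal/mol (the tert-butyl member) and -49.1 kcal/mol (the 4-methoxyphenyl member): a difference of 1.9 kcal/mol, and the 4-methoxyphenyl member lies lower.

At ωB97M-V/def2-TZVP the reaction energy of the tert-butyl member is -44.6 kcal/mol and that of the 4-methoxyphenyl member -46.5 kcal/mol; the 4-methoxyphenyl member's reaction energy is the lower of the two, by 1.9 kcal/mol.

Run the 4-methoxyphenyl member's reaction forwards and the tert-butyl member's backwards, on paper: the energy of that exchange is the 4-methoxyphenyl member's reaction energy less the tert-butyl member's.

The step from M06-2X/def2-TZVP to ωB97M-V/def2-TZVP changes the reaction energy of the tert-butyl member by +2.6 kcal/mol and that of the 4-methoxyphenyl member by +2.6 kcal/mol: the difference stays at -1.9 kcal/mol, the same to the tenth.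

Within the class (329 counted pairs from 247 reactions), the median shift of a reaction energy is 2.7 kcal/mol in size, the median change of a difference 0.2 kcal/mol; eight in ten differences change by 0.3 kcal/mol or less; a lower member can be named at M06-2X/def2-TZVP in 245 pairs: at ωB97M-V/def2-TZVP the same member is lower in 231, the other in none, and the call is too close in 14; the pairs counted for the class include this pair.

For a pair of the class that was not counted, estimate the difference at ωB97M-V/def2-TZVP by the one at M06-2X/def2-TZVP; eight times out of ten the two lie within 0.3 kcal/mol; the ranking is kept in 231 of 245 ranked pairs; single reaction energies are shifted at least twice as much, 2.7 kcal/mol against 0.2 kcal/mol in the median; whether either level is right in itself, these counts do not say.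

The rule holds exactly here: the difference is the same to the tenth at both settings; at M06-2X/def2-TZVP as at ωB97M-V/def2-TZVP, the lower reaction energy belongs to the 4-methoxyphenyl member.

How often such an estimate holds was counted on some computed cases of the class; for further cases it may hold less often.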